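`[H]/N=[C:2]1\[C:1](=O)N[C:8](=O)[N:3]1C`

Three bonds carry this step: C8-C1 forms, while C1-C2 breaks and N3-C8 breaks. The starting structure is `[H]/N=[C:2]1\[C:1](=O)N[C:8](=O)[N:3]1C`, a ring of five atoms as drawn, in which C2 bears the exocyclic imine nitrogen and N3 bears the methyl group.

What do these changes leave? C2 and N3 stay joined to each other and depart as `C[N:3]=[C:2]=N`. C1 and C8, each still carrying its oxygen and still bridged by the ring nitrogen with its hydrogen, become direct neighbours in `O=[c:1]1[nH][c:8]1=O`, a ring of three atoms as drawn.

Which atoms take part at the saddle point? They are C1, C2, N3 and C8, and there the reacting atoms form a ring of four atoms. The saddle point and the minima on both sides were optimised at B3LYP-D3(BJ)/def2-SVP; every other level named below is a single point on those same structures.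

How high is the climb, and how far does the number move when the level changes? A convention comes before any energy: barriers are counted from the minimum at the reactant end of the path; unless something else is named they are given in electronic energy, in the gas phase, at B3LYP-D3(BJ)/def2-SVP.

What does the geometry's own level give? The calculation finds a 123.0 kcal/mol barrier in electronic energy above the minimum at the reactant end of the path at B3LYP-D3(BJ)/def2-SVP in the gas phase.

What comes out at the second level? The single points yield a 122.1 kcal/mol barrier in electronic energy above the minimum at the reactant end of the path at B3LYP/def2-SVP//B3LYP-D3(BJ)/def2-SVP in the gas phase.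

And what at the third level? Here the computed result is a 122.9 kcal/mol barrier in electronic energy above the minimum at the reactant end of the path at ωB97M-V/def2-TZVP//B3LYP-D3(BJ)/def2-SVP in the gas phase.

Where do the products lie relative to the starting ring? The geometry's own level has a reaction energy in electronic energy between the minima at the two ends of the path at B3LYP-D3(BJ)/def2-SVP in the gas phase that comes to 88.9 kcal/mol. The second level in turn has a reaction energy in electronic energy between the minima at the two ends of the path at B3LYP/def2-SVP//B3LYP-D3(BJ)/def2-SVP in the gas phase that comes to 86.4 kcal/mol. The third level arrives at a reaction energy in electronic energy between the minima at the two ends of the path at ωB97M-V/def2-TZVP//B3LYP-D3(BJ)/def2-SVP in the gas phase that comes to 88.0 kcal/mol.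

How do the barriers compare with that of the geometry's own level? Taking the levels in the same order, set against B3LYP-D3(BJ)/def2-SVP, B3LYP/def2-SVP//B3LYP-D3(BJ)/def2-SVP moves the barrier, counted from the minimum at the reactant end of the path, by 0.9 kcal/mol, which counts as about the same, both in electronic energy in the gas phase.

As for the remaining level, set against B3LYP-D3(BJ)/def2-SVP, ωB97M-V/def2-TZVP//B3LYP-D3(BJ)/def2-SVP moves the barrier, counted from the minimum at the reactant end of the path, by 0.1 kcal/mol, which counts as about the same, both in electronic energy in the gas phase.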